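The reactant `C[c:8]1co[n:6][cH:1]1` is a five-membered ring that holds an oxygen and the nitrogen N6 side by side. C1 is bonded to N6, to C8 and to the hydrogen H1. C8 carries a methyl group and is joined on its other side to the ring carbon that is bonded to the oxygen. In the product `C/[CH:8]=C/O[N+:6]#[C-:1]` the ring is open, and C1 is a terminal carbon with a formal negative charge, bonded to N6 alone, which has a formal positive charge.

Which bonds must change? C8-C1 breaks and opens the ring. C1-H1 breaks, and C8-H1 forms, so the hydrogen moves from one carbon to its neighbour. The three reacting atoms C1, H1 and C8 make up a three-membered ring at the transition state.

What would one expect from the structures alone? The forecaster reasoned that the ring gives up a stabilised arrangement and a carbon-carbon bond for an open chain with separated charges. It therefore expected a steep climb in energy with a transition state that would be late. The forecaster argued that H1 could bridge to C8 only once C1 had been released from C8. It expected C8-C1 to stretch first and the hydrogen transfer to follow as a second phase over the same saddle point. The methyl group on C8 was thought to help the receiving carbon, and the forecaster judged that this help would leave the barrier very high.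

To follow the path, two conventions are needed. For the energies, the level is B3LYP-D3(BJ)/def2-SVP in the gas phase and the energies are given in electronic energy, unless something else is named; a barrier is counted from the minimum at the reactant end of the path. For the bonds, bond orders are Wiberg bond orders in the IAO basis and charges are IAO charges.

Where do the three atoms stand on the way up? The thing to look at is the distance from H1 to C8 beside the opening ring bond: at 26% of the stretch of the path in which the bonds change the electronic energy at B3LYP-D3(BJ)/def2-SVP in the gas phase is 94.5 kcal/mol above the minimum at the reactant end of the path, with C8-H1 at 1.75 Å (bond order 0.07), C1-H1 at 1.09 Å (0.85), C8-C1 at 1.98 Å (0.80).

How high is the top? The calculation gives a 100.4 kcal/mol barrier in electronic energy above the minimum at the reactant end of the path at B3LYP-D3(BJ)/def2-SVP in the gas phase. With the second functional on the same geometry it gives a 102.5 kcal/mol barrier in electronic energy above the minimum at the reactant end of the path at ωB97M-V/def2-TZVP//B3LYP-D3(BJ)/def2-SVP in the gas phase. On the height, the blind forecast of 62.0 kcal/mol for the barrier in electronic energy above the minimum at the reactant end of the path at B3LYP-D3(BJ)/def2-SVP in the gas phase came out 38.4 kcal/mol too low.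

Where on the path does the top lie? According to the calculation, the transition state comes at 34% of the stretch of the path in which the bonds change. On its position, the blind forecast that the transition state would be late does not hold: judged by how far the bond changes have come, the transition state is early.

What does the molecule look like beyond the top? Here the question is which carbon holds H1 and what remains of the ring bond: at 74% of the stretch of the path in which the bonds change the electronic energy at B3LYP-D3(BJ)/def2-SVP in the gas phase is 78.0 kcal/mol above the minimum at the reactant end of the path, with C8-H1 at 1.11 Å (bond order 0.78), C1-H1 at 1.62 Å (0.15), C8-C1 at 2.49 Å (0.15).

Do the bonds change one by one? For the ring bond the calculation gives that C8-C1 reaches half of its change at 36% of the stretch of the path in which the bonds change, and for the bond that releases the hydrogen, C1-H1 reaches half of its change at 42% of that stretch. On the sequence, the blind forecast that C8-C1 would change before C1-H1 along the path has the numbers leaning in its favour: they put C8-C1 ahead, though not by enough on every measure for a firm call.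

How many phases does the path have? On its shape, the forecast that the path would run in two stages does not hold: the path has a single stage.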